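On the board we have `C/[CH:5]=[CH:9]/[C+](Cl)[CH:7]=[CH2:4]>>C[C@@H:5]1[CH2:4][CH+:7]C(Cl)=[CH:9]1`. Let us look at what sits on the reacting atoms: C5 carries a methyl group and one hydrogen, and C4 is a methylene end. Next to them stand C9 and C7, each with one hydrogen, and both are bonded to the central cationic carbon, which carries the chlorine.

As drawn, from left to right, this step is a 4 pi electrocyclic ring closure of a pentadienyl cation.

The new bond is C4-C5, and it ties together the two ends of the five-carbon chain. C4-C7 drops to a single bond. C9-C5 drops to a single bond as well, and the bond between C9 and the carbon that carries the chlorine rises to a double bond. The drawn product is a ring of five carbons, with a methyl group and a chlorine on it. Its formal positive charge stands on C7.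

What do we mean, then, when we say "the barrier" of this step? From which starting point do we count it? What does the level of theory do to the number, and what does a surrounding medium do to it? And where does the step end up in energy?

We fix our convention: unless something else is named, an energy here is an electronic energy at ωB97M-V/def2-TZVP on geometries from B3LYP-D3(BJ)/def2-SVP in the gas phase, and a barrier is counted from the reactant at its lowest located minimum. For this saddle point the calculation gives a barrier of 14.3 kcal/mol in electronic energy above the reactant at its lowest located minimum at ωB97M-V/def2-TZVP//B3LYP-D3(BJ)/def2-SVP in the gas phase.

Now the starting point. The path has a minimum at its reactant end, and we can count from there too. The same saddle point then carries a barrier of 11.2 kcal/mol in electronic energy above the minimum at the reactant end of the path at ωB97M-V/def2-TZVP//B3LYP-D3(BJ)/def2-SVP in the gas phase.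

Next we turn to the level of theory, and we leave the structures on the board alone. Keeping the structures of the saddle point and of the minima on both sides as B3LYP-D3(BJ)/def2-SVP gave them, the barrier in electronic energy above the reactant at its lowest located minimum in the gas phase is 18.5 kcal/mol at B3LYP-D3(BJ)/def2-SVP, 17.8 kcal/mol at B3LYP-D3(BJ)/def2-TZVP, 14.2 kcal/mol at PBE0-D3(BJ)/def2-TZVP and 14.3 kcal/mol at ωB97M-V/def2-TZVP.

We can also hold two of these against the level that produced the geometries. Set against B3LYP-D3(BJ)/def2-SVP, B3LYP-D3(BJ)/def2-TZVP//B3LYP-D3(BJ)/def2-SVP moves the barrier, counted from the reactant at its lowest located minimum, by 0.7 kcal/mol, which counts as about the same, both in electronic energy in the gas phase. Set against B3LYP-D3(BJ)/def2-SVP, PBE0-D3(BJ)/def2-TZVP//B3LYP-D3(BJ)/def2-SVP lowers the barrier, counted from the reactant at its lowest located minimum, by 4.3 kcal/mol, both in electronic energy in the gas phase.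

Last, we surround the cation with a continuum medium, one solvent at a time, with two models for each. Here is the polar solvent of our pair. Going from the gas phase to a conductor-like polarizable continuum model of acetonitrile at B3LYP-D3(BJ)/def2-SVP, in electronic energy, lowers the barrier, counted from the reactant at its lowest located minimum, by 4.6 kcal/mol, and going from the gas phase to the SMD (solvation model based on density) continuum model of acetonitrile at B3LYP-D3(BJ)/def2-SVP, in electronic energy, lowers the barrier, counted from the reactant at its lowest located minimum, by 6.1 kcal/mol. The other solvent gets the same treatment. Going from the gas phase to a conductor-like polarizable continuum model of toluene at B3LYP-D3(BJ)/def2-SVP, in electronic energy, lowers the barrier, counted from the reactant at its lowest located minimum, by 2.5 kcal/mol, and going from the gas phase to the SMD (solvation model based on density) continuum model of toluene at B3LYP-D3(BJ)/def2-SVP, in electronic energy, lowers the barrier, counted from the reactant at its lowest located minimum, by 3.3 kcal/mol.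

That leaves the far side of the saddle point. The step has a reaction energy in electronic energy between the minima at the two ends of the path at B3LYP-D3(BJ)/def2-SVP in the gas phase that comes to -4.5 kcal/mol. It also has a reaction energy in electronic energy between the minima at the two ends of the path at ωB97M-V/def2-TZVP//B3LYP-D3(BJ)/def2-SVP in the gas phase that comes to -9.1 kcal/mol.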